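Student: Can you walk me through this reaction, from the two molecules on the left to the ring on the right?

Tutor: Gladly. Take the drawing as our starting place: `[CH:4]#[N+:1][CH2-:7].COC[N:8]=[CH2:9]>>COC[N:8]1[CH2:7][N:1]=[CH:4][CH2:9]1`. One partner, `[CH:4]#[N+:1][CH2-:7]`, is a chain of three heavy atoms. C4 carries one hydrogen and is triply bonded to N1; N1 bears the formal positive charge and has no hydrogen and no group of its own; C7 is a methylene end with the formal negative charge. The other partner, `COC[N:8]=[CH2:9]`, has a methylene end of its own, C9, doubly bonded to N8. The only substituent near the reacting atoms stands on N8: a methoxymethyl group, a methylene carbon carrying a methoxy group. C4, C7 and C9 carry hydrogen and nothing else besides the atoms of their own chains.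

The step drawn here, read from left to right, is a 1,3-dipolar cycloaddition of a nitrile ylide to an imine.

Now compare the two sides of the arrow. In `COC[N:8]1[CH2:7][N:1]=[CH:4][CH2:9]1` C4 is joined to C9 and C7 is joined to N8, so two new bonds appear in the drawing: C4-C9 forms and C7-N8 forms. C9-N8 drops to a single bond. Walk round the product and you pass N8, C7, N1, C4 and C9 and come back to N8. That ring has five members. N8 keeps its methoxymethyl group, and C4 keeps its hydrogen, now with a double bond to N1. The formal charges of the left side are gone on the right.

That much the drawing gives us; the rest needs numbers. In everything that comes, energies are given in electronic energy at B3LYP-D3(BJ)/def2-SVP in the gas phase, unless something else is named, and a barrier is counted from the complex of the two partners. Alongside that, bond orders are Wiberg bond orders in the IAO basis.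

Where does the transition state lie? The transition state comes at 36% of the stretch of the path in which the bonds change. The path runs in one stage. How far have the bond changes come at that point? Judged by how far the bond changes have come at the transition state, 26% on average (under 40% early, over 60% late), the transition state is early; the per cent of the stretch says where it lies on the way, which is another measure. How high is the transition state? The calculation finds a barrier in electronic energy above the complex of the two partners at B3LYP-D3(BJ)/def2-SVP in the gas phase that comes to 6.5 kcal/mol. Beside that figure stands a barrier in electronic energy above the complex of the two partners at ωB97M-V/def2-TZVP//B3LYP-D3(BJ)/def2-SVP in the gas phase that comes to 7.5 kcal/mol.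

Now follow the path on toward the ring, watching C4 with C9 and C7 with N8. 50% into the stretch of the path in which the bonds change, the electronic energy at B3LYP-D3(BJ)/def2-SVP in the gas phase stands at 3.9 kcal/mol above the complex of the two partners; C4-C9 is 2.11 Å long (bond order 0.50), C7-N8 is 2.23 Å long (0.40). Stay with the same atoms, C4, C9, C7 and N8. 97% into that stretch the energy stands at -47.0 kcal/mol; C4-C9 is 1.57 Å long (bond order 0.97), C7-N8 is 1.68 Å long (0.89).

At 97% of that stretch the path is not yet at its end: the energy there lies 10.9 kcal/mol above the minimum at the product end of the path. The step has a reaction energy in electronic energy between the minima at the two ends of the path at B3LYP-D3(BJ)/def2-SVP in the gas phase that comes to -57.9 kcal/mol.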